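Which groups stand at the reacting atoms? In `COC(=O)[c:6]1c(=O)o[cH:5][cH:7][cH:1]1` the ester group sits on C6, whose ring neighbour is the lactone carbonyl carbon, and the ring oxygen sits on C5. In `C[Se][CH:2]=[CH2:8]` the methylselanyl group sits on C2, and C8 is a bare methylene end. The step runs `COC(=O)[c:6]1c(=O)o[cH:5][cH:7][cH:1]1.C[Se][CH:2]=[CH2:8]>>COC(=O)[C@@:6]12C(=O)O[C@@H:5]([CH:7]=[CH:1]1)[C@H:2]([Se]C)[CH2:8]2`. The step drawn here, read from left to right, is a Diels-Alder reaction of a 2-pyrone with an alkene.

Which bonds change? Two bonds form, C6-C8 and C5-C2. C8-C2, C6-C1 and C7-C5 each drop to a single bond, and C1-C7 rises to a double bond.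

How high should the climb be? The forecaster reasoned that the lactone carbonyl and the ester would make the ring electron-poor. It reasoned that the methylselanyl group would donate lone-pair density into the alkene. Such a pairing should lower the barrier relative to an unactivated pair. The forecaster argued that the ring would have to give up its delocalization, and that the ester would add a cost at C6.

Where should the step end? It was expected to run downhill in electronic energy. The forecaster reasoned that the sacrifice of the ring's delocalization would make it less so than for a simple diene.

How high is the saddle point? What follows is electronic energy at ωB97M-V/def2-TZVP on geometries from B3LYP-D3(BJ)/def2-SVP in the gas phase wherever nothing else is named, with each barrier counted from the separated molecules. The calculation finds a barrier of 20.0 kcal/mol in electronic energy above the separated molecules at ωB97M-V/def2-TZVP//B3LYP-D3(BJ)/def2-SVP in the gas phase. The blind forecast of 23.0 kcal/mol for the barrier in electronic energy above the separated molecules at ωB97M-V/def2-TZVP//B3LYP-D3(BJ)/def2-SVP in the gas phase was 3.0 kcal/mol too high.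

What does the kind of energy do to that figure? Zero-point energy brings a barrier of 21.5 kcal/mol in electronic energy with zero-point energy above the separated molecules at ωB97M-V/def2-TZVP//B3LYP-D3(BJ)/def2-SVP in the gas phase. Enthalpy comes next, with a barrier of 20.8 kcal/mol in enthalpy above the separated molecules at ωB97M-V/def2-TZVP//B3LYP-D3(BJ)/def2-SVP in the gas phase. The free energy of activation is the free-energy gap between the saddle point and the starting state, the quantity that enters a rate. For this step the calculation has a barrier of 35.7 kcal/mol in free energy (harmonic, 1 atm) above the separated molecules at ωB97M-V/def2-TZVP//B3LYP-D3(BJ)/def2-SVP in the gas phase. Treating the low modes after Grimme gives a barrier of 36.1 kcal/mol in free energy (low modes after Grimme, 1 atm) above the separated molecules at ωB97M-V/def2-TZVP//B3LYP-D3(BJ)/def2-SVP in the gas phase. A change of standard state gives a barrier of 33.8 kcal/mol in free energy (harmonic, 1 M) above the separated molecules at ωB97M-V/def2-TZVP//B3LYP-D3(BJ)/def2-SVP in the gas phase. With the low modes after Grimme, that standard state gives a barrier of 34.2 kcal/mol in free energy (low modes after Grimme, 1 M) above the separated molecules at ωB97M-V/def2-TZVP//B3LYP-D3(BJ)/def2-SVP in the gas phase.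

From where is the climb counted? The complex of the two partners offers a second zero, and from there the calculation has a barrier of 27.3 kcal/mol in electronic energy above the complex of the two partners at ωB97M-V/def2-TZVP//B3LYP-D3(BJ)/def2-SVP in the gas phase. The same zero carries a barrier of 31.5 kcal/mol in free energy (harmonic, 1 atm) above the complex of the two partners at ωB97M-V/def2-TZVP//B3LYP-D3(BJ)/def2-SVP in the gas phase.

Where does the step lead? The two sides have a -31.4 kcal/mol reaction energy in electronic energy between the separate, relaxed molecules of the two sides at ωB97M-V/def2-TZVP//B3LYP-D3(BJ)/def2-SVP in the gas phase. The blind forecast of -24.0 kcal/mol for the reaction energy in electronic energy between the separate, relaxed molecules of the two sides at ωB97M-V/def2-TZVP//B3LYP-D3(BJ)/def2-SVP in the gas phase was 7.4 kcal/mol too high. The path has a -24.1 kcal/mol reaction energy in electronic energy between the minima at the two ends of the path at ωB97M-V/def2-TZVP//B3LYP-D3(BJ)/def2-SVP in the gas phase. Its ends also have a -16.8 kcal/mol reaction energy in electronic energy between the minima at the two ends of the path at B3LYP-D3(BJ)/def2-SVP in the gas phase.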